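Let's begin with what the forecaster could see, and what not. It had the structures in front of it and the bonds that change, and it had no number from the calculation. You are in the same seat for the moment, so take a look at the step as drawn: `CC(C)(C)C[S:7][O:1][CH2:8][C:2]#[C:5]C(F)(F)F>>CC(C)(C)C[S@@:7](=[O:1])[C:5](C(F)(F)F)=[C:2]=[CH2:8]`.

As drawn, from left to right, this step is a [2,3]-sigmatropic rearrangement of a propargylic sulfenate to an allenyl sulfoxide.

Read the labels with me. S7 carries the neopentyl group and is bonded to O1. O1 is bonded to the methylene carbon C8, and C8 is bonded to C2. C2 is triple-bonded to C5, which bears the trifluoromethyl group. What has to change? C5-S7 forms and C8-O1 breaks. On the right of the arrow, C2 has a double bond to C5 and another to C8, and S7 has a double bond to O1. As drawn, C2-C8 rises to a double bond, O1-S7 rises to a double bond, and C5-C2 drops from a triple to a double bond.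

Now follow the forecaster's reasoning. The forecaster reasoned that the trifluoromethyl group would drain electron density from the alkyne. It thought this should make C5 a good acceptor for the sulfur lone pair. It also expected the new carbon-sulfur bond to develop early on the path. The forecaster argued that a weak sulfur-oxygen single bond and a weak carbon-oxygen single bond would be traded for a strong sulfoxide bond and a stable allene. It judged the step to be strongly downhill. The forecaster concluded that such a step would have an early transition state. At that point the carbon-oxygen bond would be only moderately stretched and the carbon-sulfur bond would still be long. The forecaster inferred a barrier from this reasoning, along with a length for each of those two bonds.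

So open the calculation, and begin with the bond that forms. The optimised transition state has a C5-S7 distance of 2.04 Å at the transition state, on the way to a C5-S7 distance of 1.86 Å at the product end of the path. The blind forecast of 2.35 Å for C5-S7 at the transition state is 0.31 Å longer than the calculated value.

Now take the bond that breaks. It starts from a C8-O1 distance of 1.42 Å at the reactant end of the path and reaches a C8-O1 distance of 1.76 Å at the transition state. The forecast of 1.95 Å for C8-O1 is 0.19 Å longer than the calculated value.

What motion carries the system across the saddle point? You find a single imaginary frequency of 327i cm-1 there. Of the stretching of the two forming and breaking bonds in the imaginary mode, C8-O1 makes up 97%.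

Let's turn to the electrons. The charges are IAO charges and the bond orders are of Wiberg's kind, in the IAO basis, at B3LYP-D3(BJ)/def2-SVP. How far have the two bonds come at the saddle point? There you read C5-S7 with a bond order of 0.60 at the transition state, beside C8-O1 with a bond order of 0.56. The bonds that shift in order alongside them show C2-C8 with a bond order of 1.37, O1-S7 with a bond order of 1.06 and C5-C2 with a bond order of 2.11. C5-S7 stands at 78% of its change in bond order, and C8-O1 stands at 42% of its change in bond order. On average the two forming and breaking bonds stand at 60% of their change in bond order, with a synchronicity of 0.70 at the transition state. The blind forecast that the transition state would be early does not hold: the transition state is central.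

What about the sequence of the two bonds? C5-S7 is further along than C8-O1 at the transition state, and along the path C5-S7 changes before C8-O1.

Watch the charge on sulfur as well: you go from S7 with a charge of 0.31 e at the reactant end of the path to S7 with a charge of 0.79 e at the transition state. Oxygen goes from O1 with a charge of -0.49 e at the reactant end of the path to O1 with a charge of -0.64 e at the transition state.

How high is the climb, then? The level is ωB97M-V/def2-TZVP//B3LYP-D3(BJ)/def2-SVP in the gas phase and the energies are given in enthalpy, unless something else is named; a barrier is counted from the minimum at the reactant end of the path. Across the whole step you get a reaction energy of -6.3 kcal/mol in enthalpy between the minima at the two ends of the path at ωB97M-V/def2-TZVP//B3LYP-D3(BJ)/def2-SVP in the gas phase.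

Take one check on the medium before the methods. Going from the gas phase to the SMD (solvation model based on density) continuum model of acetonitrile at B3LYP-D3(BJ)/def2-SVP, in electronic energy, lowers the barrier, counted from the reactant at its lowest located minimum, by 1.7 kcal/mol. Going from the gas phase to the SMD (solvation model based on density) continuum model of toluene at B3LYP-D3(BJ)/def2-SVP, in electronic energy, moves the barrier, counted from the reactant at its lowest located minimum, by 0.7 kcal/mol, which counts as about the same.

And what do the different methods give you? On the geometries optimised at B3LYP-D3(BJ)/def2-SVP, the saddle point's and those of the minima on both sides, the barrier in enthalpy above the minimum at the reactant end of the path in the gas phase comes to 17.2 kcal/mol at B3LYP-D3(BJ)/def2-SVP, 11.0 kcal/mol at B3LYP-D3(BJ)/def2-TZVP, 20.6 kcal/mol at M06-2X/6-31G(d), 9.1 kcal/mol at PBE0-D3(BJ)/def2-TZVP and 13.9 kcal/mol at ωB97M-V/def2-TZVP. The blind forecast of 18.0 kcal/mol for the barrier in enthalpy above the minimum at the reactant end of the path at ωB97M-V/def2-TZVP//B3LYP-D3(BJ)/def2-SVP in the gas phase lies 4.1 kcal/mol over the calculated value.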